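The forecaster thought at once of a group transfer run in a single cyclic motion. Two molecules are drawn, and partner A is `C/[N:9]=[C:3](\O)[C-:4]=[NH2+:2]`, which bears N2, C3, C4 and N9, and partner B is `[CH3:8]O`, which bears H8 and C8. In the drawn structures C4 carries the formal negative charge and sits between N2, which carries the positive one, and C3, which bears a hydroxyl group and the double bond to N9. C8-C4 forms, N9-H8 forms, and C8-H8 breaks. The product `C[NH:9]/[C:3](O)=[C:4](/[NH2:2])[CH2:8]O` is drawn without formal charges, with a hydroxymethyl group on C4 and a hydrogen on N9.

The forecaster reasoned that the ring of reacting atoms would be a tight one for passing a hydrogen between two atoms that are themselves being tied into one chain. It reasoned that the hydrogen would have to leave a saturated carbon with nothing to help it but a hydroxyl group. That group was thought to give only weak support to the carbon as the hydrogen leaves. The forecaster judged C4 a good nucleophile, but it reasoned that C4 would have to attack a saturated carbon. A strong bond to hydrogen would have to be stretched with scant compensation, so the barrier was expected to lie above what hydrogen transfers between heteroatoms cost. The forecaster also reasoned that the reaction should release energy, since a charge-separated starting material would become a neutral product with a new carbon-carbon bond. In the forecaster's view that release would keep the saddle point from lying toward the product side, so it guessed a central one. The new carbon-carbon contact was expected to be still long there, and the new bond from nitrogen to hydrogen was expected to be partly made.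

Now to the optimised saddle point, beginning with its geometry. Five of the six named atoms, C4, C3, N9, H8 and C8, form the ring there, and N2 stands outside it. The carbon-carbon contact comes out with C8-C4 at 2.04 Å at the transition state. The forecast of 2.15 Å for C8-C4 came out 0.11 Å too long, which counts as a hit. The hydrogen on its way to nitrogen is found with N9-H8 at 1.39 Å. On this second distance, the forecast of 1.35 Å for N9-H8 came out 0.04 Å too short, which counts as a hit. The bond that the hydrogen is leaving shows C8-H8 at 1.32 Å, against C8-H8 at 1.11 Å at the reactant end of the path. The motion across the saddle point has a single imaginary frequency of 1440i cm-1; within it C8-H8 makes up 52% of the stretching of the three forming and breaking bonds in the imaginary mode, and N9-H8 makes up 47% of the stretching of the three forming and breaking bonds in the imaginary mode.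

How far have the bonds come? A word on the bookkeeping: the bond orders are of Wiberg's kind, in the IAO basis and the charges are IAO charges, at B3LYP-D3(BJ)/def2-SVP. In these terms C8-C4 stands at 43% of its change in bond order at the transition state, and N9-H8 stands at 42% of its change in bond order. For the bond being given up, C8-H8 stands at 54% of its change in bond order. On average the three forming and breaking bonds stand at 46% of their change in bond order. The blind forecast that the transition state would be central holds: the saddle point is central.

What remains is the cost. As a convention, what follows is electronic energy at ωB97M-V/def2-TZVP on geometries from B3LYP-D3(BJ)/def2-SVP in the gas phase wherever nothing else is named, with each barrier counted from the complex of the two partners. Splitting the saddle point into its two pieces, the calculation asks 25.8 kcal/mol of electronic energy to distort partner A into its transition-state shape at B3LYP-D3(BJ)/def2-SVP in the gas phase. Partner B for its part needs 26.8 kcal/mol of electronic energy to distort partner B into its transition-state shape at B3LYP-D3(BJ)/def2-SVP in the gas phase. What comes back is an electronic interaction energy of -15.0 kcal/mol between the two distorted partners at the transition state at B3LYP-D3(BJ)/def2-SVP in the gas phase. From end to end the step has a reaction energy in electronic energy between the minima at the two ends of the path at ωB97M-V/def2-TZVP//B3LYP-D3(BJ)/def2-SVP in the gas phase that comes to -31.5 kcal/mol. The climb itself is a barrier in electronic energy above the complex of the two partners at ωB97M-V/def2-TZVP//B3LYP-D3(BJ)/def2-SVP in the gas phase that comes to 58.0 kcal/mol. The blind forecast of 45.0 kcal/mol for the barrier in electronic energy above the complex of the two partners at ωB97M-V/def2-TZVP//B3LYP-D3(BJ)/def2-SVP in the gas phase came out 13.0 kcal/mol too low.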